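In `C[Se@@:4](=[O:3])[C:8]1([CH3:9])CCC1>>C[Se:4][OH:3].C1C[C:8](=[CH2:9])C1`, the bonds to be made and broken are H9-O3, which forms, and H9-C9 and C8-Se4, which break. The step drawn here, read from left to right, is a selenoxide syn elimination. The reactant `C[Se@@:4](=[O:3])[C:8]1([CH3:9])CCC1` has Se4 as a stereocentre, bearing a methyl group, the doubly bonded oxygen O3 and the ring carbon C8 of a four-membered carbocycle. C8 is quaternary: two ring carbons, Se4 and the methyl carbon C9 surround it. H9 is one of the three hydrogens on C9. The products are `C[Se:4][OH:3]`, in which Se4 bears its methyl group and a hydroxyl oxygen O3 carrying the former H9, and `[CH2:9]=[C:8]1CCC1`, in which C9-C8 rises to a double bond and C9 is an exocyclic methylene end. The geometries come from B3LYP-D3(BJ)/def2-SVP; the barriers, electronic energies in the gas phase, count from the reactant at its lowest located minimum. At M06-2X/def2-TZVP this step's barrier is 28.2 kcal/mol, at ωB97M-V/def2-TZVP 28.7 kcal/mol: a move by +0.5 kcal/mol. The moves of 151 steps computed alike in its class have the median +0.7 kcal/mol; the middle eight tenths reach from +0.4 kcal/mol to +1.1 kcal/mol: this step lies inside that span. On a next step computed alike the M06-2X/def2-TZVP barrier and the class's median together estimate the barrier that ωB97M-V/def2-TZVP would give, allowance 0.4 kcal/mol: it held in eight of ten or more of these steps. Left as they are, this step's two barriers are 0.5 kcal/mol apart; the sum comes to 28.9 kcal/mol with the median, 0.2 kcal/mol away: within the allowance. This step does not belong to the 151 steps counted.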